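All the forecaster could see were the structures and the list of bonds that change; the forecaster had no number of the calculation in hand.

The step is drawn as `O=[C:2]1[CH2:9][C:7](F)=[CH:5][C@@H:3](c2ccccc2)[O:4]1>>O=[C:2]=[O:4].F[C:7](=[CH2:9])/[CH:5]=[CH:3]/c1ccccc1`. As drawn, from left to right, this step is a retro-hetero-Diels-Alder loss of carbon dioxide from a 3,6-dihydro-2-pyranone to a diene. Read it the way you would read a scheme on a whiteboard, atom by atom. The starting ring has six members. Walking round it from the ring oxygen O4, the next atom is C2, which carries the carbonyl oxygen; then comes the methylene C9, then C7 with the fluorine, then C5, joined to C7 by the ring double bond, and finally C3, which carries the phenyl group and is bonded back to O4. Two bonds break: C9-C2 and C3-O4. C2 leaves with both its oxygens as carbon dioxide, `O=[C:2]=[O:4]`. The four carbons C9, C7, C5 and C3 stay joined and become the diene `[CH2:9]=[C:7](F)/[CH:5]=[CH:3]/c1ccccc1`, still with the fluorine on C7 and the phenyl group on C3. For that, C9-C7 and C5-C3 each rise to a double bond, C7-C5 drops to a single bond, and O4-C2 rises to a double bond.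

The forecaster reasoned that two sigma bonds would have to weaken before the new conjugation and the stable carbon dioxide paid back the cost. It thought the phenyl group on C3 should ease the loosening of C3-O4. The forecaster expected no comparable help for C9-C2. It argued that the barrier should still stay under that of a ring with no such help. The forecaster judged that both breaking bonds would be stretched well beyond their normal lengths and that neither would be close to broken. It concluded that the transition state should sit in the middle of the path.

Now to the calculation, one item at a time. Begin with the carbon-carbon bond that has to go. The calculation has C9-C2 measuring 1.52 Å at the reactant end of the path and C9-C2 measuring 1.70 Å at the transition state. The forecast of 2.20 Å for C9-C2 was 0.50 Å too long.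

Now the carbon-oxygen bond. The optimised structures give C3-O4 measuring 1.44 Å at the reactant end of the path and C3-O4 measuring 2.23 Å at the transition state. The forecast of 2.10 Å for C3-O4 was 0.13 Å too short, which counts as a hit.

Lengths alone do not compare a bond that breaks with one that changes its order, so a common measure comes in. Bond orders are Wiberg bond orders in the IAO basis and charges are IAO charges, at B3LYP-D3(BJ)/def2-SVP. The two breaking bonds carry a bond order of 0.70 for C9-C2 at the transition state and a bond order of 0.24 for C3-O4. Around the ring, the bonds on the way to the products carry a bond order of 1.19 for C9-C7, a bond order of 1.38 for C5-C3 and a bond order of 1.47 for O4-C2. The ring double bond comes in with a bond order of 1.44 for C7-C5.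

How far has each breaking bond travelled? C9-C2 stands at 27% of its change in bond order, and C3-O4 stands at 73% of its change in bond order. The two breaking bonds have made 50% of their change in bond order on average, with a synchronicity of 0.54 at the transition state. The blind forecast that the transition state would be central holds: this is a central transition state. On the sequence of events, along the path C9-C2 lags behind C3-O4, and the path runs in one stage.

The charges on the breaking carbon-oxygen bond can be read at both ends of the journey. The oxygen appears as O4 with a charge of -0.33 e at the reactant end of the path, then as O4 with a charge of -0.48 e at the transition state. The carbon on the other side of that bond appears as C3 with a charge of 0.09 e at the reactant end of the path, then as C3 with a charge of 0.04 e at the transition state.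

That leaves the energies. Barriers are counted from the reactant at its lowest located minimum; unless something else is named they are given in electronic energy, in the gas phase, at ωB97M-V/def2-TZVP//B3LYP-D3(BJ)/def2-SVP. The calculation sets the overall balance of the step at a reaction energy of -2.7 kcal/mol in electronic energy between the separate, relaxed molecules of the two sides at ωB97M-V/def2-TZVP//B3LYP-D3(BJ)/def2-SVP in the gas phase.

A chemist also asks what the solvent does to the climb. Going from the gas phase to a conductor-like polarizable continuum model of toluene at B3LYP-D3(BJ)/def2-SVP, in electronic energy, lowers the barrier, counted from the reactant at its lowest located minimum, by 2.4 kcal/mol. Going from the gas phase to a conductor-like polarizable continuum model of acetonitrile at B3LYP-D3(BJ)/def2-SVP, in electronic energy, lowers the barrier, counted from the reactant at its lowest located minimum, by 4.7 kcal/mol.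

Now the height of the climb itself, the number a chemist looks for on any page like this. The barrier in electronic energy above the reactant at its lowest located minimum in the gas phase, always with the saddle point and the minima on both sides as optimised at B3LYP-D3(BJ)/def2-SVP, comes to 27.8 kcal/mol at B3LYP-D3(BJ)/def2-SVP, 33.0 kcal/mol at PBE0-D3(BJ)/def2-SVP, 32.2 kcal/mol at ωB97X-D/6-311+G(d,p), 32.9 kcal/mol at ωB97X-D/def2-TZVP and 34.4 kcal/mol at ωB97M-V/def2-TZVP. The blind forecast of 36.0 kcal/mol for the barrier in electronic energy above the reactant at its lowest located minimum at ωB97M-V/def2-TZVP//B3LYP-D3(BJ)/def2-SVP in the gas phase was 1.6 kcal/mol too high, which counts as a hit.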